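I start with what is drawn. The reactant is `C[C:2](C)=[N:9]/[C:1](C)=[CH:8]/O`. C2 carries two methyl groups and is double-bonded to N9. N9 is singly bonded to C1. C1 carries one methyl group and is double-bonded to C8. C8 carries a hydrogen and a hydroxyl group. That is a chain of four reacting atoms with two double bonds in it.

Now the product, `C[C:2]1(C)[N:9]=[C:1](C)[CH:8]1O`. The two ends of the chain are joined, so a ring of four atoms closes. C2-C8 forms. C1-C8 drops to a single bond. C1-N9 rises to a double bond. C2-N9 drops to a single bond. Nothing breaks outright. I commit to that bookkeeping and move on.

What would one expect from the drawing alone? The forecaster reasoned that a step which makes a single new sigma bond and breaks none should pass through one transition state in one stage. The forecaster thought that the open, conjugated chain should be well stabilised, with the hydroxyl group on C8 feeding into it. It reasoned that the small ring would give up that delocalisation, so the closure should be strongly uphill. The forecaster inferred that the transition state should therefore look like the product, which it expected to mean a late one. For the height, the forecaster expected a value typical of closures of open dienes to four-membered rings, and it thought the lost conjugation should push that up somewhat.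

Now I walk the path. I need conventions before any number. For the energies, the level is B3LYP-D3(BJ)/def2-SVP in the gas phase and the energies are given in electronic energy, unless something else is named; a barrier is counted from the minimum at the reactant end of the path. For the bonding, bond orders are Wiberg bond orders in the IAO basis.

Where do the two chain ends stand at the start of the stretch? I look at C2 and C8: at 2% of the stretch of the path in which the bonds change the electronic energy at B3LYP-D3(BJ)/def2-SVP in the gas phase is 20.0 kcal/mol above the minimum at the reactant end of the path, with C2-C8 at 2.54 Å (bond order 0.10). I note the distance and the energy and go on.

Next I want the middle of the stretch. Again I watch the gap between the two ends: at 50% of that stretch the energy is 35.3 kcal/mol, with C2-C8 at 2.14 Å (bond order 0.48).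

Where is the top? The calculation says that the transition state comes at 49% of the stretch of the path in which the bonds change. And the new bond itself: C2-C8 reaches half of its change at 51% of that stretch.

How high is the top? The calculation gives a barrier of 35.4 kcal/mol in electronic energy above the minimum at the reactant end of the path at B3LYP-D3(BJ)/def2-SVP in the gas phase. Beside it I set the second treatment on the same geometry, which gives a barrier of 34.1 kcal/mol in electronic energy above the minimum at the reactant end of the path at ωB97M-V/def2-TZVP//B3LYP-D3(BJ)/def2-SVP in the gas phase.

Now I settle the accounts, one at a time. On the shape of the path: the blind forecast that the path would run in one stage holds: the path has a single stage. On the place of the transition state: the forecast that the transition state would be late does not hold: judged by how far the bond changes have come, the transition state is central. On the height: the blind forecast of 44.0 kcal/mol for the barrier in electronic energy above the minimum at the reactant end of the path at B3LYP-D3(BJ)/def2-SVP in the gas phase came out 8.6 kcal/mol too high.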